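Start with the drawing of `CC(=O)c1ccc([C:6]2=[C:10](Cl)[C:4](=[O:8])[C:2](=[O:9])[O:7]2)cc1`: the ring runs O7, C2, C4, C10, C6, with a chlorine on C10, a carbonyl oxygen O9 on C2, a carbonyl oxygen O8 on C4, and a 4-acetylphenyl group on C6. Its partner `[O:9]=[C:2]1[O:7][C:6](Oc2ccccc2)=[C:10](Cl)[C:4]1=[O:8]` is the same ring with a phenoxy group on C6. That is the one change. Both members lose carbon monoxide: O7-C2 and C2-C4 break, and C2 leaves with O9 as `[C-]#[O+]`. What stays is `CC(=O)c1ccc([C:6](=[O:7])[C:10](Cl)=[C:4]=[O:8])cc1` for the 4-acetylphenyl member and `[O:8]=[C:4]=[C:10](Cl)[C:6](=[O:7])Oc1ccccc1` for the phenoxy member. On the way, O7-C6 rises to a double bond, C4-C10 rises to a double bond, C2-O9 rises to a triple bond and C10-C6 drops to a single bond. The varied group sits directly on C6, a reacting atom.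

From the structures alone, the forecaster reasoned that the phenoxy oxygen would feed its lone pair through C10-C6 into the C4 carbonyl and stabilise the closed ring. It expected that stabilisation to be lost along the path, with only an ordinary aryl ester left in the open product. The forecaster judged the 4-acetylphenyl ring a poor donor to the closed ring, and it expected that aryl ring to gain conjugation with the new carbonyl at C6 while the bonds to C2 were breaking. The forecaster concluded that the 4-acetylphenyl member would have the lower barrier, and it also guessed a size for the gap.

Barriers are counted from the reactant at its lowest located minimum; unless something else is named they are given in electronic energy, in the gas phase, at ωB97M-V/def2-TZVP//B3LYP-D3(BJ)/def2-SVP. The blind forecast that the 4-acetylphenyl member would have the lower barrier does not hold: the barrier in electronic energy above the reactant at its lowest located minimum at ωB97M-V/def2-TZVP//B3LYP-D3(BJ)/def2-SVP in the gas phase for the 4-acetylphenyl member, 32.6 kcal/mol, is higher than that for the phenoxy member, 20.3 kcal/mol. On the size of the gap, the blind forecast of 3.0 kcal/mol for the gap by which the 4-acetylphenyl member would lie below the other, both barriers taken in electronic energy above the reactant at its lowest located minimum at ωB97M-V/def2-TZVP//B3LYP-D3(BJ)/def2-SVP in the gas phase, came out 15.3 kcal/mol too large. Across the pair, the barrier in electronic energy above the reactant at its lowest located minimum at ωB97M-V/def2-TZVP//B3LYP-D3(BJ)/def2-SVP in the gas phase of the phenoxy member lies 12.3 kcal/mol below that of the 4-acetylphenyl member.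

Now the two transition states, one bond at a time. O7 is bonded to C6. The next bond to ask about is O7-C2. O7-C2 at the transition state of the 4-acetylphenyl member, 2.17 Å, and that bond at the transition state of the phenoxy member, 2.16 Å, are about the same. For the other breaking bond, C2-C4 at the transition state of the 4-acetylphenyl member, 2.15 Å, is longer than that bond at the transition state of the phenoxy member, 2.03 Å.

Next, how far each bond has come: bond orders are Wiberg bond orders in the IAO basis, at B3LYP-D3(BJ)/def2-SVP. The mean share of their change in bond order that the two breaking bonds have made at the transition state of the phenoxy member, 68%, is smaller than that at the transition state of the 4-acetylphenyl member, 74%. Inside each member, at the transition state of the 4-acetylphenyl member, C2-C4 is less advanced than O7-C2, and at the transition state of the phenoxy member, O7-C2 is further along than C2-C4. On how evenly the two bonds change, the synchronicity at the transition state of the phenoxy member, 0.82, is smaller than that at the transition state of the 4-acetylphenyl member, 0.89. As for the place on the path, the transition state is late in both members.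

Then where the step ends: the reaction energy in electronic energy between the separate, relaxed molecules of the two sides at ωB97M-V/def2-TZVP//B3LYP-D3(BJ)/def2-SVP in the gas phase for the phenoxy member, 6.8 kcal/mol, is lower than that for the 4-acetylphenyl member, 20.1 kcal/mol.

Which length at the transition state goes with the barrier in this pair?

In this pair the lower barrier in electronic energy above the reactant at its lowest located minimum at ωB97M-V/def2-TZVP//B3LYP-D3(BJ)/def2-SVP in the gas phase goes with the shorter C2-C4 distance at the transition state.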